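`CCC(=O)[C:2]1=[CH:1][C@H:7](C)[C:5](=[O:3])[CH2:8]1`

How does this five-membered ring give up its carbon monoxide, and how high is the climb?

Let us go slowly and begin with the drawing. The ring as drawn has five members. Walk round it from the ketone carbon: C5 carries O3 as its carbonyl oxygen and has two ring neighbours that differ from each other. On one side stands C7, which bears a methyl group and one hydrogen. On the other side stands C8, a plain methylene group. C7 is bonded onward to C1, a carbon with one hydrogen, and C1 is double-bonded to C2. C2 closes the ring to C8 and carries the second carbonyl of the molecule, a propanoyl group that stays outside the ring.

The change as drawn is `CCC(=O)[C:2]1=[CH:1][C@H:7](C)[C:5](=[O:3])[CH2:8]1>>CCC(=O)[C:2](/[CH:1]=[CH:7]\C)=[CH2:8].[C-:5]#[O+:3]`. As drawn, from left to right, this step is a cheletropic loss of carbon monoxide from a cyclic ketone to a diene.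

Now compare the two sides atom by atom. C5 leaves with O3, so C7-C5 and C8-C5 both break and the ring is gone. The carbon monoxide on the right is drawn with C5-O3 as a triple bond. On the carbon side, C7-C1 rises to a double bond, C2-C8 rises to a double bond, and C1-C2 drops to a single bond. In the diene, C2 still carries the propanoyl group, C8 is a methylene end, and the methyl group sits on C7.

So the drawing tells us which bonds change, and it leaves three things open. How high is the barrier? Where on the path does the transition state lie? And do C7-C5 and C8-C5 change together, or one after the other?

For the answers we need two conventions, and I give them once. The bond orders are of Wiberg's kind, in the IAO basis and the charges are IAO charges. Energies are given in electronic energy at B3LYP-D3(BJ)/def2-SVP in the gas phase, unless something else is named, and a barrier is counted from the minimum at the reactant end of the path.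

On the path, keep your eye on C5 and the two ring neighbours it is leaving. At 56% of the stretch of the path in which the bonds change the electronic energy at B3LYP-D3(BJ)/def2-SVP in the gas phase is 56.3 kcal/mol above the minimum at the reactant end of the path, with C7-C5 at 2.21 Å (bond order 0.33), C8-C5 at 2.12 Å (0.40). This point is the saddle: the transition state lies at 56% of the stretch of the path in which the bonds change. Judged by how far the bond changes have come, the transition state is late. The climb to that saddle comes out as a 56.3 kcal/mol barrier in electronic energy above the minimum at the reactant end of the path at B3LYP-D3(BJ)/def2-SVP in the gas phase, and beside it stands a 59.4 kcal/mol barrier in electronic energy above the minimum at the reactant end of the path at ωB97M-V/def2-TZVP//B3LYP-D3(BJ)/def2-SVP in the gas phase.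

Now take the two bonds at C5 as a pair. Along the path the bonds change in one stage. Bond by bond, C7-C5 reaches half of its change at 46% of the stretch of the path in which the bonds change, and C8-C5 reaches half of its change at 51% of that stretch.

Past the saddle, look again at the same two bonds, and at what is left of each between C5 and the ring. At 97% of the stretch of the path in which the bonds change the electronic energy at B3LYP-D3(BJ)/def2-SVP in the gas phase is 42.8 kcal/mol above the minimum at the reactant end of the path, with C7-C5 at 2.64 Å (bond order 0.05), C8-C5 at 2.59 Å (0.07). At 97% of that stretch the path is not yet at its end: the energy there lies 12.0 kcal/mol above the minimum at the product end of the path. The calculation gives a reaction energy of 30.8 kcal/mol in electronic energy between the minima at the two ends of the path at B3LYP-D3(BJ)/def2-SVP in the gas phase.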